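`C[C:4]1=[CH:9][CH:11]=[C:5](C(F)(F)F)[CH2:6][CH2:10]1.Cl[C:8]#[CH:7]`

Two bonds have to be made, H6-C7 and H10-C8, and two have to be broken, H6-C6 and C10-H10, in this reaction: `C[C:4]1=[CH:9][CH:11]=[C:5](C(F)(F)F)[CH2:6][CH2:10]1.Cl[C:8]#[CH:7]>>C[c:4]1[cH:9][cH:11][c:5](C(F)(F)F)[cH:6][cH:10]1.Cl[CH:8]=[CH2:7]`. As drawn, from left to right, this step is a transfer of two hydrogens from a cyclohexadiene to an alkyne, drawn as one step.

Read the left side atom by atom. The ring compound `C[C:4]1=[CH:9][CH:11]=[C:5](C(F)(F)F)[CH2:6][CH2:10]1` has six carbons in its ring. C4-C9 and C11-C5 are the two ring bonds drawn double, and C9-C11 is drawn single between them. C4 carries the methyl group and C5 the trifluoromethyl group. The remaining two ring carbons, C6 and C10, sit next to each other, with C6 bonded to C5 and C10 bonded to C4. Each of them carries two hydrogens, and one of each pair moves: H6 from C6, H10 from C10. The other molecule, `[CH:7]#[C:8]Cl`, has two carbons joined by a triple bond, with the chlorine on C8 and a hydrogen on C7. H6 is drawn arriving on C7 and the former H10 on C8, which gives `C=CCl` beside the benzene ring `Cc1ccc(C(F)(F)F)cc1`. Both hydrogens end on the same two-carbon unit, one on each carbon, and both come from neighbouring ring carbons. The chlorine and the methyl and trifluoromethyl groups keep their places on the right side of the drawing.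

Now to the calculation. What follows is electronic energy at B3LYP-D3(BJ)/def2-SVP in the gas phase, with each barrier counted from the complex of the two partners, wherever nothing else is named. The charges are IAO charges and the bond orders are of Wiberg's kind, in the IAO basis.

Keep an eye on H6 and H10, each between its old carbon and its new one: 2% of the way along the stretch of the path in which the bonds change, the electronic energy at B3LYP-D3(BJ)/def2-SVP in the gas phase lies 14.8 kcal/mol above the complex of the two partners; H6-C7 measures 1.91 Å (bond order 0.05), H10-C8 measures 1.96 Å (0.05), H6-C6 measures 1.10 Å (0.88), C10-H10 measures 1.10 Å (0.89).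

Where does the transition state lie? 45% of the stretch of the path in which the bonds change lies before the transition state. How high is it? The calculation gives a barrier of 27.4 kcal/mol above the complex of the two partners, in electronic energy at B3LYP-D3(BJ)/def2-SVP in the gas phase. Beside it stands a barrier of 36.4 kcal/mol above the complex of the two partners, in electronic energy at ωB97M-V/def2-TZVP//B3LYP-D3(BJ)/def2-SVP in the gas phase. Is this transition state early or late? Early or late is judged here by the bond orders: on average the four forming and breaking bonds have come 32% of their way at the transition state (early under 40%, late over 60%), which makes it early; the place on the way, in per cent of the stretch, is a second measure. The path has a single stage.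

Do the bonds change together or one after the other? Along the path H10-C8 and H6-C7 change together, and along the path H6-C6 and C10-H10 change together. How do the bond leaving a hydrogen and the bond reaching it stand at the transition state? At the transition state, H6-C6 and H6-C7 are about equally far along, and C10-H10 and H10-C8 are about equally far along at the transition state.

Now read C7 and C8, the carbons taking up the hydrogens, and C6 and C10, the carbons giving them away: 73% of the way along the stretch of the path in which the bonds change, the electronic energy at B3LYP-D3(BJ)/def2-SVP in the gas phase lies 9.0 kcal/mol below the complex of the two partners; H6-C7 measures 1.10 Å (bond order 0.82), H10-C8 measures 1.10 Å (0.82), H6-C6 measures 1.69 Å (0.11), C10-H10 measures 1.65 Å (0.12). From the point at 73% of that stretch the energy has 49.1 kcal/mol yet to fall to the minimum at the product end of the path. The step as a whole carries a reaction energy of -58.1 kcal/mol between the minima at the two ends of the path, in electronic energy at B3LYP-D3(BJ)/def2-SVP in the gas phase.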